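What sits on the reacting atoms? The reaction as drawn is `[N-:5]=[N+:1]=[O:6].CC(C)(C)OC(=O)[CH:3]=[CH2:4]>>CC(C)(C)OC(=O)[C@@H:3]1[N:5]=[N:1][O:6][CH2:4]1`. C3 carries the tert-butyl ester group and one hydrogen. C4 is a methylene end with no group on it. N5, N1 and O6 make a chain of three atoms with no substituent at all.

As drawn, from left to right, this step is a 1,3-dipolar cycloaddition of nitrous oxide to an alkene.

What has to change? Two bonds must form, O6-C4 and N5-C3. C4-C3 drops to a single bond, and O6-N1 drops to a single bond. The product holds a five-membered ring of C3, N5, N1, O6 and C4.

How hard should this be, judged from the structures alone? The forecaster reasoned that the three-atom chain would be a reluctant partner. It reasoned that N5 would be a weak nucleophile and that O6 would be a poor electrophile. The forecaster reasoned that bending the chain and pyramidalizing C3 and C4 would cost a great deal before any bonding came back. The ester group on C3 was expected to help only somewhat. And what should the whole step yield? The forecaster reasoned that two new single bonds would pay for the two pi bonds given up. It reasoned that the weak nitrogen-oxygen single bond and the ring's nitrogen-nitrogen double bond would give part of that back. The dipole was expected to give up stabilization of its own as well. The forecaster expected a moderately exothermic step overall.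

Before any number can be trusted, what exactly is being counted? Energies are given in electronic energy at ωB97M-V/def2-TZVP//B3LYP-D3(BJ)/def2-SVP in the gas phase and a barrier is counted from the separated molecules, unless something else is named.

How high is the saddle point, then? The calculation arrives at a barrier of 27.2 kcal/mol at ωB97M-V/def2-TZVP//B3LYP-D3(BJ)/def2-SVP in the gas phase, in electronic energy, above the separated molecules. For this height, the blind forecast of 28.0 kcal/mol for the barrier in electronic energy above the separated molecules at ωB97M-V/def2-TZVP//B3LYP-D3(BJ)/def2-SVP in the gas phase turned out 0.8 kcal/mol too high, which counts as a hit.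

Does that figure depend on the method? On the geometries optimised at B3LYP-D3(BJ)/def2-SVP, the saddle point's and those of the minima on both sides, the barrier in electronic energy above the separated molecules in the gas phase comes to 22.7 kcal/mol at B3LYP-D3(BJ)/def2-SVP, 22.8 kcal/mol at PBE0-D3(BJ)/def2-SVP, 24.8 kcal/mol at PBE0-D3(BJ)/def2-TZVP, 27.5 kcal/mol at ωB97X-D/6-311+G(d,p) and 27.2 kcal/mol at ωB97M-V/def2-TZVP.

What does each change amount to, step by step, against the level of the geometries themselves? Set against B3LYP-D3(BJ)/def2-SVP, PBE0-D3(BJ)/def2-SVP//B3LYP-D3(BJ)/def2-SVP moves the barrier, counted from the separated molecules, by 0.1 kcal/mol: the two values count as about the same; both barriers are in electronic energy in the gas phase. Next, set against B3LYP-D3(BJ)/def2-SVP, PBE0-D3(BJ)/def2-TZVP//B3LYP-D3(BJ)/def2-SVP raises the barrier, counted from the separated molecules, by 2.1 kcal/mol; both barriers are in electronic energy in the gas phase. Then, set against B3LYP-D3(BJ)/def2-SVP, ωB97X-D/6-311+G(d,p)//B3LYP-D3(BJ)/def2-SVP raises the barrier, counted from the separated molecules, by 4.8 kcal/mol; both barriers are in electronic energy in the gas phase.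

Where does the step lead?

The step has a -5.0 kcal/mol reaction energy at ωB97M-V/def2-TZVP//B3LYP-D3(BJ)/def2-SVP in the gas phase, in electronic energy, between the minima at the two ends of the path.

It also has a 1.0 kcal/mol reaction energy at B3LYP-D3(BJ)/def2-SVP in the gas phase, in electronic energy, between the minima at the two ends of the path.

It ends with a -8.5 kcal/mol reaction energy at ωB97M-V/def2-TZVP//B3LYP-D3(BJ)/def2-SVP in the gas phase, in electronic energy, between the separate, relaxed molecules of the two sides.

The blind forecast of -13.0 kcal/mol for the reaction energy in electronic energy between the separate, relaxed molecules of the two sides at ωB97M-V/def2-TZVP//B3LYP-D3(BJ)/def2-SVP in the gas phase turned out 4.5 kcal/mol too low.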